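`C[Si](C)(C)C[C@@:7]1(C)[CH:4]=[CH:5][C:2]1=O`

C2-C7 has to break in `C[Si](C)(C)C[C@@:7]1(C)[CH:4]=[CH:5][C:2]1=O>>C[Si](C)(C)C/[C:7](C)=[CH:4]/[CH:5]=[C:2]=O`, and nothing new has to form between atoms that start out unbonded. That one cut is all the drawing asks for in terms of connectivity, but the bonds next to it change as well. C4-C7 rises to a double bond, C2-C5 rises to a double bond, and C5-C4 drops to a single bond.

Now the substituents. The reactant `C[C@:7]1(C[Si](C)(C)C)[CH:4]=[CH:5][C:2]1=O` has a four-membered ring. C2 is the carbonyl carbon and keeps its oxygen throughout. C4 and C5 each carry one hydrogen and nothing else. All the substitution sits on C7, which holds a methyl group and a trimethylsilylmethyl group and is drawn as a stereocentre. In the product, C7 is an alkene carbon at the end of an open chain, with the oxygen at the far end.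

The step drawn here, read from left to right, is an electrocyclic ring opening of a cyclobutenone to a vinylketene.

Open questions for this step. How stretched is C2-C7 at the saddle point? How far have the neighbouring ring bonds moved by then? Does charge build up on the two carbons that part company? How high is the climb, and where does the step end?

Charges are IAO charges and bond orders are Wiberg bond orders in the IAO basis, at B3LYP-D3(BJ)/def2-SVP.

Start with the bond that breaks. The optimised reactant has C2-C7 at 1.58 Å at the reactant end of the path, and the saddle point has C2-C7 at 2.11 Å at the transition state. That saddle point has a single imaginary frequency of 591i cm-1. The breaking bond there shows a bond order of 0.42 for C2-C7 at the transition state, and C2-C7 has made 57% of its change in bond order.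

And the rest of the ring? At the saddle point the calculation has a bond order of 1.34 for C2-C5, a bond order of 1.28 for C4-C7 and a bond order of 1.44 for C5-C4.

Where does this structure sit between the two ends of the path? The saddle point is central. As for the course of the change, along the path the bonds change in one stage.

Next, the charges on the two carbons that part. The carbonyl end shows a charge of 0.37 e on C2 at the reactant end of the path beside a charge of 0.36 e on C2 at the transition state. The substituted end shows a charge of 0.01 e on C7 at the reactant end of the path beside a charge of -0.03 e on C7 at the transition state.

Now the height of the climb. Unless something else is named, an energy here is a free energy (harmonic, 1 atm) at ωB97M-V/def2-TZVP on geometries from B3LYP-D3(BJ)/def2-SVP in the gas phase, and a barrier is counted from the minimum at the reactant end of the path.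

How much hangs on the method? In the calculation, on the geometries optimised at B3LYP-D3(BJ)/def2-SVP, the saddle point's and those of the minima on both sides, the barrier in free energy (harmonic, 1 atm) above the minimum at the reactant end of the path in the gas phase comes to 23.1 kcal/mol at B3LYP-D3(BJ)/def2-SVP, 26.1 kcal/mol at M06-2X/6-311+G(d,p), 27.0 kcal/mol at M06-2X/6-31G(d), 25.7 kcal/mol at PBE0-D3(BJ)/def2-SVP and 26.9 kcal/mol at ωB97M-V/def2-TZVP.

What does a continuum solvent do to the climb? The barrier, counted from the reactant at its lowest located minimum, rises by 1.3 kcal/mol on the way from the gas phase into the SMD (solvation model based on density) continuum model of acetonitrile, at B3LYP-D3(BJ)/def2-SVP, in electronic energy. For the other solvent, the barrier, counted from the reactant at its lowest located minimum, moves by 0.9 kcal/mol, which counts as about the same, on the way from the gas phase into the SMD (solvation model based on density) continuum model of toluene, at B3LYP-D3(BJ)/def2-SVP, in electronic energy.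

Where does the step end? The calculation takes it to `C/C(=C\C=C=O)C[Si](C)(C)C`, with a reaction energy of -6.9 kcal/mol at ωB97M-V/def2-TZVP//B3LYP-D3(BJ)/def2-SVP in the gas phase, in free energy (harmonic, 1 atm), between the minima at the two ends of the path.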